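I start with what is drawn. One partner is `[H]/[N:9]=[CH:8]\C`. Its N9 carries a hydrogen, its C8 carries a hydrogen and a methyl group, and the two atoms share a double bond. The other partner is `C[C:4]([N:6]=[CH2:3])=[CH2:2]`. Here C2 is a methylene end, doubly bonded to C4. C4 bears a methyl group and is singly bonded to N6. N6 is doubly bonded to C3, the other methylene end. The product is `C[C:4]1=[N:6][CH2:3][CH:8](C)[NH:9][CH2:2]1`, a ring of six atoms.

Now I list the bonds. C3-C8 forms. C2-N9 forms. C8-N9 drops to a single bond. C4-C2 drops to a single bond. C3-N6 drops to a single bond. C4-N6 rises to a double bond. The chain of four atoms adds across the double bond of the other partner. I commit to that reading and go on.

What would one expect from the structures alone? The forecaster reasoned, mistakenly, that electron density pushed from the C2 end toward N6 should leave C3 as the nucleophilic end of the chain; in fact C3 is an electrophilic imine carbon, and the enamine-like C2 is the more nucleophilic end. It thought that C8 would be the electrophilic site of the other partner. From this pairing it expected C3-C8 to change before C2-N9. The forecaster judged neither partner to be strongly activated, and it expected a middling barrier from that. It expected a transition state of central position. It also expected one stage along the path, with no plateau on the way.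

Next I need conventions. On energies: barriers are counted from the complex of the two partners; unless something else is named they are given in electronic energy, in the gas phase, at B3LYP-D3(BJ)/def2-SVP. On bonds: bond orders are Wiberg bond orders in the IAO basis.

I walk the path from the reactant end. The place to stop is the top of the energy profile, and the things to look at there are the two gaps that must close. 47% into the stretch of the path in which the bonds change, the electronic energy at B3LYP-D3(BJ)/def2-SVP in the gas phase stands at 21.5 kcal/mol above the complex of the two partners; C3-C8 is 2.35 Å long (bond order 0.28), C2-N9 is 2.01 Å long (0.44). The location of the saddle point is the same place: the transition state lies at 47% of the stretch of the path in which the bonds change. As to position, the blind forecast that the transition state would be central does not hold: judged by how far the bond changes have come, the transition state is early.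

The height comes next. The top of the profile amounts to a barrier of 21.5 kcal/mol in electronic energy above the complex of the two partners at B3LYP-D3(BJ)/def2-SVP in the gas phase. A single point on the same geometry yields a barrier of 28.2 kcal/mol in electronic energy above the complex of the two partners at ωB97M-V/def2-TZVP//B3LYP-D3(BJ)/def2-SVP in the gas phase. About the height: the blind forecast of 22.0 kcal/mol for the barrier in electronic energy above the complex of the two partners at B3LYP-D3(BJ)/def2-SVP in the gas phase was 0.5 kcal/mol too high, which counts as a hit.

Now I move past the top, toward the product. I look again at the same two contacts and at the energy. 74% into the stretch of the path in which the bonds change, the electronic energy at B3LYP-D3(BJ)/def2-SVP in the gas phase stands at 5.4 kcal/mol above the complex of the two partners; C3-C8 is 2.06 Å long (bond order 0.68), C2-N9 is 1.69 Å long (0.85).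

Which of the two new bonds goes first? I take each bond on its own. C3-C8 reaches half of its change at 61% of the stretch of the path in which the bonds change. C2-N9 reaches half of its change at 51% of that stretch. Turning to the sequence, the blind forecast that C3-C8 would change before C2-N9 along the path has the numbers leaning against it: they put C2-N9 ahead, though not by enough on every measure for a firm call.

What remains is the shape of the path as a whole. The forecast that the path would run in one stage holds: along the path the bonds change in one stage.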